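`C/[N+:5]([O-:8])=[CH:6]/c1cccs1.C[C:2]#[CH:1]`

One group changes, and I begin with it: the substituent on C6 is 2-thienyl in one member and cyclopropyl in the other. The 2-thienyl reaction, as drawn, is `C/[N+:5]([O-:8])=[CH:6]/c1cccs1.C[C:2]#[CH:1]>>C[N:5]1[O:8][C:2](C)=[CH:1][C@@H:6]1c1cccs1`. The cyclopropyl reaction is `C/[N+:5]([O-:8])=[CH:6]/C1CC1.C[C:2]#[CH:1]>>C[N:5]1[O:8][C:2](C)=[CH:1][C@H:6]1C1CC1`. I read the structures atom by atom. C6 is double-bonded to N5. N5 carries O8 and a methyl group. The alkyne `[CH:1]#[C:2]C` brings its end carbon C1 and its inner carbon C2, and C2 bears a methyl group. Two bonds form: C6-C1 and O8-C2. C6-N5 drops to a single bond, and C1-C2 drops from a triple to a double bond. The product holds a five-membered ring of N5, O8, C2, C1 and C6.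

Now I place the change. The varied group sits on an atom that gains a bond. C6 is one end of C6-C1. O8 is reached from C6 through N5. I have three questions. What does the swap do to the barrier? What happens at C6-C1, on the changed atom? What happens at O8-C2, across the ring?

I need energies to go on. Here the level is ωB97M-V/def2-TZVP//B3LYP-D3(BJ)/def2-SVP in the gas phase, energies are told in electronic energy and a barrier is measured from the complex of the two partners, save where something else is named. I put the two members side by side: going from the cyclopropyl member to the 2-thienyl member raises the barrier in electronic energy above the complex of the two partners at ωB97M-V/def2-TZVP//B3LYP-D3(BJ)/def2-SVP in the gas phase by 2.9 kcal/mol, from 20.1 kcal/mol to 23.0 kcal/mol.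

That settles the barrier question. Next come the saddle points. The bond orders are of Wiberg's kind, in the IAO basis and the charges are IAO charges, at B3LYP-D3(BJ)/def2-SVP. I note where each member stands on its path: the transition state is early in both members.

I begin at the changed atom and read both new bonds in each structure. The 2-thienyl saddle point shows 2.15 Å for C6-C1 and 2.10 Å for O8-C2 at the transition state of the 2-thienyl member. The cyclopropyl saddle point shows 2.17 Å for C6-C1 and 2.16 Å for O8-C2 at the transition state of the cyclopropyl member. I set the members against each other at C6 and its partner atoms: the two members are about the same in the C6-C1 distance, the charge on C6, the charge on C1 and the charge on C2, all at the transition state.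

Then I cross the ring to O8-C2. O8-C2 at the transition state of the cyclopropyl member, 2.16 Å, is longer than that bond at the transition state of the 2-thienyl member, 2.10 Å. I stay at that oxygen and read its charge in each member: -0.44 e on O8 at the transition state of the 2-thienyl member and -0.46 e on O8 at the transition state of the cyclopropyl member.

Where does each path end? I go to the product side. The reaction energy in electronic energy between the minima at the two ends of the path at ωB97M-V/def2-TZVP//B3LYP-D3(BJ)/def2-SVP in the gas phase for the cyclopropyl member, -43.7 kcal/mol, is lower than that for the 2-thienyl member, -38.5 kcal/mol.

I go back to the barriers with a second set of energies. The 2-thienyl member has a 21.4 kcal/mol barrier in electronic energy above the complex of the two partners at B3LYP-D3(BJ)/def2-SVP in the gas phase for the 2-thienyl member. The cyclopropyl member has a 17.9 kcal/mol barrier in electronic energy above the complex of the two partners at B3LYP-D3(BJ)/def2-SVP in the gas phase for the cyclopropyl member.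

I have one question left. Does the O8-C2 distance go along with the barrier in this pair?

In this pair the lower barrier in electronic energy above the complex of the two partners at ωB97M-V/def2-TZVP//B3LYP-D3(BJ)/def2-SVP in the gas phase goes with the longer O8-C2 distance at the transition state.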